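Student: How high is the barrier for moving the hydroxyl oxygen from one ring carbon to the other in `NC1(O)OOC(=O)O1`, and what does the saddle point look like?

The forecaster thought at once of a tetrahedral carbon waiting to collapse. It reasoned that the amino group on that carbon would push electron density toward it and so help a leaving group to depart. The forecaster pictured the hydroxyl oxygen being caught by the carbonyl carbon of the ring, which it held to be strongly electrophilic. To the forecaster, an oxygen shift through four centres should be costly, because the bonding at the bridging oxygens would be poor. It argued that the carbonyl group already present could absorb the incoming lone pair, and that the amino group would stabilise the new carbonyl group. The forecaster expected the open-chain product to be considerably more stable than the ring, so it guessed a barrier at the cheaper side of what such shifts should cost. It reasoned that a stable product would push the transition state toward the reactant side, while the four-centred geometry would hold it balanced, and its guess was a central transition state. Both breaking bonds were expected to be clearly stretched there.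

Now let us read the drawn structures ourselves. With labels the step is `N[C:7]1([OH:6])OO[C:1](=O)[O:3]1>>N[C:7](OO[C:1](=O)[OH:6])=[O:3]`. In the reactant, C7 carries the amino group, the hydroxyl oxygen O6, a peroxide oxygen and the ring oxygen O3, and C1 is the carbonyl carbon of the five-membered ring. Between reactant and product C1-O6 forms, C1-O3 breaks and C7-O6 breaks. C7-O3 rises to a double bond. The product `N[C:7](=[O:3])OO[C:1](=O)[OH:6]` is an open chain, and the reacting atoms C7, O6, C1 and O3 make a ring of four atoms at the transition state.

For the geometry of that ring, the calculation gives C1-O6 at 1.81 Å and C1-O3 at 1.51 Å and C7-O6 at 1.89 Å at the transition state. To say how much of each bond is left we need a definition: by bond order is meant the Wiberg bond order in the IAO basis, by charge the IAO charge, at B3LYP-D3(BJ)/def2-SVP on the data set's geometries. The calculation then gives a bond order of 0.38 for C7-O6 at the transition state and a bond order of 0.72 for C1-O3. On how far each has come: C7-O6 stands at 61% of its change in bond order, and C1-O3 stands at 29% of its change in bond order. For the new bond, C1-O6 stands at 39% of its change in bond order. Over the whole set, the three forming and breaking bonds have made 43% of their change in bond order on average.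

Your question about height needs a convention: the level is B3LYP-D3/TZVP in the gas phase and the energies are given in electronic energy, unless something else is named; a barrier is counted from the reactant as the data set optimised it on its own. The energies are the RGD1 data set's own, at B3LYP-D3/TZVP; the set assigned the saddle point to this reaction with a trained classifier and reports no path followed from it at a DFT level; bond orders and charges are ours, at B3LYP-D3(BJ)/def2-SVP on the data set's geometries. The calculation gives a barrier of 48.1 kcal/mol in electronic energy at B3LYP-D3/TZVP in the gas phase (above the reactant as the data set optimised it on its own). For the balance of the two sides it gives a reaction energy of -17.4 kcal/mol in electronic energy at B3LYP-D3/TZVP in the gas phase (between the molecules of the two sides, each as the data set optimised it on its own). The way back has a reverse barrier of 65.6 kcal/mol in electronic energy at B3LYP-D3/TZVP in the gas phase (above the product as the data set optimised it on its own).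

That leaves the verdicts, item by item. On the height: the blind forecast of 32.0 kcal/mol for the barrier in electronic energy at B3LYP-D3/TZVP in the gas phase (above the reactant as the data set optimised it on its own) came out 16.1 kcal/mol too low. On the ring bond at the carbonyl carbon: the blind forecast of 1.85 Å for C1-O3 at the transition state came out 0.34 Å too long. On the bond to the hydroxyl oxygen: the forecast of 1.95 Å for C7-O6 came out 0.06 Å too long, which counts as a hit. On the look of the saddle point: the blind forecast that the transition state would be central holds: the saddle point is central.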